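On the left of `N#CC[C:6]#[N+:9][S-:4].CC[CH:8]=[C:3](C)C>>CC[C@@H:8]1[C:6](CC#N)=[N:9][S:4][C:3]1(C)C`, a cyanomethyl group sits on C6, the carbon end of a three-atom chain that runs C6, N9, S4, with a triple bond between C6 and N9, a formal plus charge on N9 and a formal minus charge on S4.

The step drawn here, read from left to right, is a 1,3-dipolar cycloaddition of a nitrile sulfide to an alkene.

The methylene of the cyanomethyl group stands directly between C6 and a cyano group, and that cyano group carries no reacting label. S4, at the other end of the chain, has N9 as its one neighbour and bears no substituent. The alkene partner is `CC[CH:8]=[C:3](C)C`, and its double bond joins C8 and C3. C8 bears an ethyl group and one hydrogen, while C3 bears two methyl groups and no hydrogen.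

Two bonds form in the same step. C6-C8 joins the carbon end of the chain to the alkene carbon with the ethyl group, and S4-C3 joins the sulfur end to the alkene carbon with the two methyl groups. C6-N9 drops to a double bond, and C8-C3 drops to a single bond.

What is new in `CC[C@@H:8]1[C:6](CC#N)=[N:9][S:4][C:3]1(C)C` is a neutral five-membered ring with nitrogen and sulfur side by side. C3 now has four carbon or sulfur neighbours, and C8 is a stereocentre, drawn as one configuration.

Barriers from the separated molecules, in electronic energy, in the gas phase, on geometries optimised at B3LYP-D3(BJ)/def2-SVP. The barrier of this step: 3.6 kcal/mol at B3LYP-D3(BJ)/def2-SVP; 8.9 kcal/mol at ωB97M-V/def2-TZVP; the move, +5.3 kcal/mol. In its class, 462 steps computed alike, the same change comes to +5.1 kcal/mol in the median and to between +4.1 kcal/mol and +6.2 kcal/mol in eight of ten: this step lies inside that span. For a next step of this class computed alike: add the class's median to the barrier at B3LYP-D3(BJ)/def2-SVP and allow for 1.1 kcal/mol: in eight of ten or more of these steps the sum lay that near the barrier at ωB97M-V/def2-TZVP. This step's own sum, 8.7 kcal/mol, misses its barrier at ωB97M-V/def2-TZVP by 0.2 kcal/mol: within the allowance; with nothing added the two barriers lie 5.3 kcal/mol apart; this step is one of the 462 steps counted.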